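What the forecaster could see was the drawn reaction and the list of bonds that change; what it could not see was any number from the calculation. The reaction as drawn is `[C@]12([C@H](C(C)(C)CCC1)CC=C(C=O)[C@@H]2C[CH:7]=[O:10])C.[OH:8][C:6]([C@H]1[N:11](CCC1)[C:5]1CCOC[CH:2]=1)=O>>[N+:11]1(/CCC[C@H]1[C:6](=O)[O-:8])=[C:5]1/CCOC[C@@H:2]1[C@@H:7](C[C@@H]1[C@]2(CCCC([C@@H]2CC=C1C=O)(C)C)C)[OH:10]`.

On the left stand the substrate and the pyranone proline enamine. The substrate has two aldehyde groups, and only the one at C7 reacts as drawn. The other, on the ring, appears unchanged on the right. The enamine partner carries a six-membered ring with one oxygen in it and a five-membered proline ring. Its double bond joins C5 to C2, its ring nitrogen is N11, and its acid hydrogen H8 sits on O8. On the right, C7 is bonded to C2 and carries a hydroxyl group made of O10 and the former H8. N11 bears a plus charge and O8 a minus charge. Between the two drawings C7-C2 forms, O10-H8 forms and H8-O8 breaks. C5-C2 falls to a single bond, C7-O10 drops to a single bond, and N11-C5 turns into a double bond.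

The drawing shows an addition of a proline enamine to an aldehyde.

The forecaster argued that the proline unit should act as its own internal acid. It reasoned that charge separation should be costly in the gas phase. It expected nothing but mutual proximity to stabilise the iminium and carboxylate ends. The forecaster reasoned that the proton transfer should be the more advanced change, because neutralising the alkoxide as it forms should be what makes the step feasible. It expected H8-O8 to be substantially stretched at the saddle point. The forecaster judged that C7-C2 should be fairly long there but well advanced. For the barrier, the forecaster reasoned that pre-organised partners should have paid the entropy cost in good part. It expected the tighter transition state to lose further low-frequency motion, and it expected the cost of charge separation to add to that.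

Now the optimised structures. The new carbon-carbon contact comes out with C7-C2 at 1.99 Å at the saddle. The forecast of 1.95 Å for C7-C2 ended up 0.04 Å too short.

The acid hydrogen is the next thing to look at. Its bond to the carboxyl oxygen has an H8-O8 length of 0.98 Å at the path's reactant end, and the saddle point has H8-O8 at 1.06 Å in the transition structure. The guess of 1.25 Å for H8-O8 was 0.19 Å too long. On the receiving side of the proton, O10-H8 in the transition state, 1.39 Å, is longer than H8-O8, 1.06 Å. The product side has O10-H8 at 1.00 Å at the product end and C7-C2 at 1.57 Å at the path's product end.

The bond orders are Wiberg values, computed with GFN2-xTB. The three bonds that form or break appear at the transition state as C7-C2 with a bond order of 0.42 in the transition state, O10-H8 with a bond order of 0.22 and H8-O8 with a bond order of 0.61. By these bond orders C7-C2 is further along than O10-H8, so the guess that the proton transfer would be the more advanced change did not hold. Among the other bonds in play, the same structure has C5-C2 with a bond order of 1.34, N11-C5 with a bond order of 1.38 and C7-O10 with a bond order of 1.41. The carboxyl group shows O8-C6 with a bond order of 1.26.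

That leaves the energies. The scale is gas-phase free energy (low modes after Grimme, 298 K, 1 atm), from the partners' complex. Both geometries and energies were taken from OrbMol v2 (a neural network potential). The step comes with a reaction energy of 7.7 kcal/mol between the two end minima. For the height of the saddle point, the computation gives a barrier of 21.1 kcal/mol. The blind forecast of 14.0 kcal/mol for the barrier turned out 7.1 kcal/mol too low. Only one starting conformer and arrangement of the partners was followed. The potential was trained to match ωB97M-V in def2-TZVPD. A fit to DFT on steps of this kind lowered the energy of the saddle point by three tenths of a kcal/mol.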